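`C=C/[CH:1]=[CH:8]\[CH:6]=[CH:4]/[CH2:2]COC>>C=C[CH2:1]/[CH:8]=[CH:6]\[CH:4]=[CH:2]\COC`

`C=C/[CH:1]=[CH:8]\[CH:6]=[CH:4]/[CH2:2]C1CCC1>>C=C[CH2:1]/[CH:8]=[CH:6]\[CH:4]=[CH:2]\C1CCC1`

As drawn, from left to right, either reaction is a [1,5]-sigmatropic hydrogen shift.

The methoxymethyl member and the cyclobutyl member share one reacting frame: an open chain of seven carbons. A vinyl group stands on C1, the double bonds C8-C1 and C4-C6 continue the conjugated run, and the chain ends at the saturated carbon C2, which carries H2, one further hydrogen and the group that varies. In both reactions H2-C2 breaks and H2-C1 forms. Along the chain between those two carbons, C8-C1 drops to a single bond, C6-C8 rises to a double bond, C4-C6 drops to a single bond and C2-C4 rises to a double bond.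

The one change from member to member is the group on C2, the atom that gives up the hydrogen. In the methoxymethyl member it is a methylene joined to the oxygen of a methyl ether. In the cyclobutyl member it is a saturated carbon ring, joined through one ring carbon. That ring has four atoms. Each product carries the conjugated pair C6-C8 and C2-C4, with the group on C2, and C1 is now a methylene that separates this pair from the vinyl group.

Every barrier below is computed at B3LYP-D3(BJ)/def2-SVP in the gas phase; a gap is called only where it is larger than 1.0 kcal/mol; both members' barriers are counted from the reactant at its lowest located minimum; one set of geometries, from B3LYP-D3(BJ)/def2-SVP, serves both kinds of energy, and the harmonic frequencies come from there too; 298.15 K and 1 atm, ideal gas, are the conditions of the free energies.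

The methoxymethyl member's barrier stands at 38.3 kcal/mol and the cyclobutyl member's at 39.7 kcal/mol in electronic energy; the gap is 1.4 kcal/mol, and the lower barrier is the methoxymethyl member's.

For the methoxymethyl member the barrier in free energy is 37.0 kcal/mol, for the cyclobutyl member it is 37.6 kcal/mol; the gap, 0.6 kcal/mol, is too close to call.

With the change of the kind of energy the methoxymethyl member's barrier moves by -1.3 kcal/mol and the cyclobutyl member's by -2.1 kcal/mol; the gap between the two, counted as the cyclobutyl member's barrier less the methoxymethyl member's, changes from +1.4 kcal/mol to +0.6 kcal/mol, by 0.8 kcal/mol.

Among 243 counted pairs that 139 reactions of the class form, by size, the median move is 1.7 kcal/mol for a barrier and 0.3 kcal/mol for a gap, and eight gaps of ten move by 0.7 kcal/mol or less; 113 of the pairs have a gap that is called in electronic energy: in free energy the order is kept in 102 of these, turned round in none and too close to call in 11; this pair is one of those counted.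

As for a further pair of this class, what the gap is in electronic energy serves as the estimate in free energy, and eight of ten stay within 0.7 kcal/mol of that; against a gap's 0.3 kcal/mol, a barrier's own median move is 1.7 kcal/mol: twice as much or more; how true the harmonic treatment is lies outside these numbers.

For this pair the gap's move is 0.8 kcal/mol: beyond the 0.7 kcal/mol that covers eight cases of ten; and the order that is called in electronic energy cannot be called in free energy.

How often such an estimate holds was counted on some computed cases of the class; for further cases it may hold less often.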